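The problem as it is set: take `C[CH:6]([CH:1]=O)[C:8](=O)[CH2:2]N>>C[CH:6]=[C:8]=O.N[CH2:2][CH:1]=O`. How high is the barrier, and which of C2-C1 and C6-C1 is further along at the transition state? The convention for the answer: barriers are counted from the reactant as the data set optimised it on its own; unless something else is named they are given in electronic energy, in the gas phase, at B3LYP-D3/TZVP. The energies are the RGD1 data set's own, at B3LYP-D3/TZVP; the set assigned the saddle point to this reaction with a trained classifier and reports no path followed from it at a DFT level; bond orders and charges are ours, at B3LYP-D3(BJ)/def2-SVP on the data set's geometries.

I read the structures. In the reactant C6 carries a methyl group, the aldehyde carbon C1 and the ketone carbon C8. C8 carries the aminomethyl carbon C2. In the products C2 is bonded to C1, and C6 and C8 stay bonded to each other.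

I list the bonds. C2-C1 forms. C6-C1 breaks. C2-C8 breaks. C6-C8 rises to a double bond. The four reacting carbons make a ring of four atoms at the saddle point. One molecule gives two.

What would one say from the structures alone? The forecaster pictured a four-centre shift of a saturated carbon fused with a cleavage of the ring of four. It reasoned that such a shift should be unfavourable by its orbitals. The forecaster judged that a plain alkyl carbon with an amino group could not hold a bridged arrangement well. It thought that the two carbonyl oxygens and the amino group would give some help only. The forecaster argued that a carbon-carbon single bond would be traded for a weaker cumulated double bond, so the barrier should be very high. For the geometry, it expected C2-C1 to be partly made and C2-C8 to be stretched somewhat beyond that distance.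

Now the height. The calculation gives a 79.2 kcal/mol barrier in electronic energy at B3LYP-D3/TZVP in the gas phase (above the reactant as the data set optimised it on its own). On that number: the blind forecast of 65.0 kcal/mol for the barrier in electronic energy at B3LYP-D3/TZVP in the gas phase (above the reactant as the data set optimised it on its own) came out 14.2 kcal/mol too low.

I look at the two sides next. The calculation gives a reaction energy of 25.0 kcal/mol in electronic energy at B3LYP-D3/TZVP in the gas phase (between the molecules of the two sides, each as the data set optimised it on its own). For the back reaction it gives a reverse barrier of 54.2 kcal/mol in electronic energy at B3LYP-D3/TZVP in the gas phase (above the separate products, each as the data set optimised it on its own).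

Now the geometry of the ring. The calculated saddle point shows 1.98 Å for C2-C1 and 1.69 Å for C6-C1 and 2.33 Å for C2-C8 at the transition state. On the forming bond: the forecast of 2.05 Å for C2-C1 came out 0.07 Å too long, which counts as a hit. On the breaking bond at the ketone carbon: the forecast of 2.12 Å for C2-C8 came out 0.21 Å too short.

Lengths of different bonds do not tell me how far each has come. I need bond orders. A word on meaning: by bond order is meant the Wiberg bond order in the IAO basis, by charge the IAO charge, at B3LYP-D3(BJ)/def2-SVP on the data set's geometries. The calculation gives a bond order of 0.49 for C2-C1 at the transition state and a bond order of 0.68 for C6-C1. For the third bond it gives a bond order of 0.22 for C2-C8, and for the bond that stays it gives a bond order of 1.19 for C6-C8.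

I turn these into shares of change. On how far each has come: C2-C1 has made 50% of its change in bond order, and C6-C1 has made 31% of its change in bond order. For the bond at C8: C2-C8 has made 77% of its change in bond order. Among the three, C2-C8 is further along than C2-C1 at the transition state. On the pair that the problem asks about: at the transition state, C6-C1 is less advanced than C2-C1.

How even is the whole change? The calculation gives a synchronicity of 0.77 at the transition state. As for where the saddle point lies, the three forming and breaking bonds have made 53% of their change in bond order on average at the transition state, and the saddle point is central.

I have both parts.

Answer: a barrier of 79.2 kcal/mol in electronic energy at B3LYP-D3/TZVP in the gas phase (above the reactant as the data set optimised it on its own); C2-C1 further along than C6-C1 at the transition state.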